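On the azomethine ylide `C/[N+:1]([CH2-:10])=[CH:8]/[C:5](C)=[O:3]`, C8 carries one hydrogen and an acetyl group, whose carbonyl carbon is C5 and whose oxygen is O3, and it is double-bonded to N1; N1 carries a methyl group and the formal positive charge, and next to it stands C10, a methylene end with the formal negative charge. On the alkyne `CCO[C:2]#[CH:4]`, C2 carries an ethoxy group and C4 one hydrogen, and these two carbons share the triple bond. The product drawn is `CCO[C:2]1=[CH:4][CH2:10][N:1](C)[C@@H:8]1[C:5](C)=[O:3]`. The step drawn here, read from left to right, is a 1,3-dipolar cycloaddition of an azomethine ylide to an alkyne. Two bonds form, C8-C2 and C10-C4, and they close a five-membered ring of N1, C8, C2, C4 and C10. C2-C4, a triple bond in the alkyne, is a double bond in the ring. Both formal charges are gone: N1 is a neutral amine nitrogen with three single bonds. C8 is now a stereocentre holding hydrogen, the acetyl group, N1 and C2; C10 is a ring methylene; C2 is the ethoxy-bearing end of the ring's double bond, and C4 the end with hydrogen. The two barriers are taken from the separated molecules; one level serves throughout, B3LYP-D3(BJ)/def2-SVP in the gas phase, for geometries and harmonic frequencies too; in this class two molecules meet at the saddle point. To the electronic barrier is added the change in zero-point energy, the energy that a molecule's vibrations keep even at absolute zero. This step's correction, +0.7 kcal/mol, is the barrier with zero-point energy, 2.7 kcal/mol, less the electronic barrier, 2.0 kcal/mol. In the 209 steps counted for this class the median correction is +1.2 kcal/mol, four in five from +0.7 kcal/mol to +1.6 kcal/mol; this step's correction lies at the lower end of that range. The rule to carry over: electronic barrier plus 1.2 kcal/mol gives the barrier with zero-point energy, within 0.5 kcal/mol for at least four in five counted steps. Here: 3.2 kcal/mol by the sum, 2.7 kcal/mol by the calculation: 0.5 kcal/mol apart, inside the margin.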